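What does it take to run `COc1cccc([C:5]#[N+:3][CH-:4]/[CH:7]=[CH:6]\[CH3:2])c1>>COc1cccc(/[CH:5]=[N:3]/[CH:4]=[CH:7]\[CH:6]=[CH2:2])c1`? As drawn, from left to right, this step is a [1,6] shift of hydrogen from a methyl group, cis to the dipole on the far carbon of the vinyl group, to the nitrile carbon of a C-vinyl nitrile ylide, giving a 2-azatriene.

Read the drawing before anything else. H2 sits on C2, the methyl carbon, and has to reach C5, which carries the aryl ring with its methoxy group. So H2-C2 breaks and H2-C5 forms. The chain between these two carbons has to reorganise as well: C2-C6 rises to a double bond, C6-C7 drops to a single bond, C7-C4 rises to a double bond, and N3-C5 drops from a triple to a double bond. In the reactant, N3 bears the formal positive charge and C4 the formal negative one.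

Three things stay open. How long are the two bonds to hydrogen at the saddle point? Has one of them come further than the other? And what charge does the travelling hydrogen carry, and its destination?

The optimised saddle point has H2-C5 at 1.45 Å and H2-C2 at 1.29 Å at the transition state. The two ends of the path carry H2-C2 measuring 1.10 Å at the reactant end of the path and H2-C5 measuring 1.11 Å at the product end of the path.

Distances alone leave the second question open, and bond orders are needed for it. The bond orders are of Wiberg's kind, in the IAO basis and the charges are IAO charges, at B3LYP-D3(BJ)/def2-SVP. H2-C2 has covered 42% of the way to its product bond order at the transition state, and H2-C5 has covered 41% of the way to its product bond order. H2-C2 and H2-C5 are about equally far along at the transition state. Along the chain, the saddle point has C2-C6 with a bond order of 1.25 at the transition state, C6-C7 with a bond order of 1.57 and C7-C4 with a bond order of 1.29. The transition state is central, and the path runs in one stage.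

Now the charges. The calculation places 0.13 e on H2 at the reactant end of the path and 0.12 e on H2 at the transition state. For the receiving carbon it has -0.06 e on C5 at the reactant end of the path and 0.02 e on C5 at the transition state.

What remains is the price. The setting, unless another is named: electronic energy, ωB97M-V/def2-TZVP//B3LYP-D3(BJ)/def2-SVP, the gas phase, with a barrier measured from the reactant at its lowest located minimum. How high is the climb, and does it hang on the method? With the saddle point and the minima on both sides kept as optimised at B3LYP-D3(BJ)/def2-SVP, the barrier in electronic energy above the reactant at its lowest located minimum in the gas phase comes to 11.5 kcal/mol at B3LYP-D3(BJ)/def2-SVP, 11.7 kcal/mol at B3LYP-D3(BJ)/6-31G(d), 13.8 kcal/mol at M06-2X/6-31G(d), 12.4 kcal/mol at ωB97X-D/def2-SVP and 14.2 kcal/mol at ωB97M-V/def2-TZVP.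

Where does the step end? The calculation closes the path with a reaction energy of -30.3 kcal/mol between the reactant and the product, each at its lowest located minimum, in electronic energy at ωB97M-V/def2-TZVP//B3LYP-D3(BJ)/def2-SVP in the gas phase.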